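Groups at the reacting atoms, read from `C[C:5]([C:1](=O)[CH:6](C)[CH3:7])=[CH2:3]>>C[CH:6]=[CH2:7].C[C:5](=[C:1]=O)[CH3:3]`: in the ketone `[CH2:3]=[C:5](C)[C:1](=O)[CH:6](C)[CH3:7]` the carbonyl carbon C1 has an isopropenyl group on one side, through C5, and an isopropyl group on the other, through C6. A class here gathers steps in which the same bonds change; in this step a carbon-hydrogen bond forms, a carbon-carbon bond breaks, a carbon-hydrogen bond breaks, two carbon-carbon single bonds become double bonds and a carbon-carbon double bond becomes a single bond; its fellow members are steps that start from one molecule, from two public data sets, recomputed here. In the steps of one class the same bonds change and the same ones share an atom; the members have at most 10 non-hydrogen atoms.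

C5 carries a methyl group and its double bond to the terminal methylene carbon C3. C6 carries one hydrogen, a methyl group and C7, the other methyl carbon of the isopropyl group, and H7 is one of the three hydrogens on C7. One molecule goes in and two come out. H7 leaves C7 for C3: C7-H7 breaks and C3-H7 forms. C6-C1 breaks as well, and this is the bond that joins the isopropyl group to the carbonyl carbon. At the saddle point C3, C5, C1, C6, C7 and H7 form a ring of six atoms. One product is propene, `[CH2:7]=[CH:6]C`: C6-C7 rises to a double bond, C6 now bears one hydrogen and its methyl group, and C7 bears two hydrogens. The other is dimethylketene, `C[C:5]([CH3:3])=[C:1]=O`: C1-C5 rises to a double bond, C5-C3 drops to a single bond, C1 now bears only the oxygen and C5, and C3 is a methyl group on C5 with H7 among its hydrogens.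

Both barriers are electronic energies in the gas phase, counted from the minimum at the reactant end of the path, on geometries from B3LYP-D3(BJ)/def2-SVP. Between B3LYP/def2-SVP and B3LYP-D3(BJ)/def2-SVP this step's barrier moves by -0.9 kcal/mol: from 61.0 kcal/mol to 60.1 kcal/mol. For that change the class's median is -1.0 kcal/mol over 50 steps computed alike; eight of ten lie between -1.5 kcal/mol and -0.2 kcal/mol; this step lies inside that span. With the median of the class added, the barrier at B3LYP/def2-SVP met the one at B3LYP-D3(BJ)/def2-SVP within 0.8 kcal/mol in eight of ten or more of the counted steps; the same sum and allowance serve for a next step computed alike. Left as it stands, this step's 61.0 kcal/mol at B3LYP/def2-SVP lies 0.9 kcal/mol from its barrier at B3LYP-D3(BJ)/def2-SVP; the class's median added gives a sum of 60.0 kcal/mol, 0.1 kcal/mol away: within the allowance. This step is one of the 50 steps counted.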